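We begin with what stays the same in both reactions. On the board we draw the 3-chlorophenyl member as `Clc1cccc([CH2:8][C:5][Cl:1])c1>>Clc1cccc(/[CH:8]=[CH:5]\[Cl:1])c1`, and beside it the dimethoxymethyl member as `COC(OC)[CH2:8][C:5]Cl>>COC(OC)/[CH:8]=[CH:5]\Cl`. In each drawing, C5 carries a chlorine and is joined to C8, and H8 moves from C8 to C5. H8-C5 forms, H8-C8 breaks, and C8-C5 rises to a double bond in the product.

What we change is the group on C8: a 3-chlorophenyl group in one reaction, a dimethoxymethyl group in the other. That group stands directly on the atom that loses H8, and C5, the atom that gains H8, is its neighbour. This leaves us with some open questions. What does the swap do to the barrier? What do the two bonds to H8 look like at each transition state? Where does each step end?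

Let us agree on terms for the energies: the level is ωB97M-V/def2-TZVP//B3LYP-D3(BJ)/def2-SVP in the gas phase, the energies are given in electronic energy and a barrier is counted from the reactant at its lowest located minimum, unless something else is named. On the barrier, going from the dimethoxymethyl member to the 3-chlorophenyl member lowers the barrier in electronic energy above the reactant at its lowest located minimum at ωB97M-V/def2-TZVP//B3LYP-D3(BJ)/def2-SVP in the gas phase by 1.1 kcal/mol, from 11.5 kcal/mol to 10.4 kcal/mol.

For the atoms and bonds we also agree that by bond order is meant the Wiberg bond order in the IAO basis, by charge the IAO charge, at B3LYP-D3(BJ)/def2-SVP. The group stands on C8. The bond to ask about next is H8-C8, the one that breaks. How long is it in each member? H8-C8 at the transition state of the 3-chlorophenyl member, 1.26 Å, is shorter than that bond at the transition state of the dimethoxymethyl member, 1.30 Å.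

Then we cross to the other side of the moving hydrogen, to H8-C5, the bond that forms. H8-C5 at the transition state of the dimethoxymethyl member, 1.33 Å, is shorter than that bond at the transition state of the 3-chlorophenyl member, 1.39 Å.

Now we take each member on its own and put its two bonds side by side. H8-C8 at the transition state of the 3-chlorophenyl member, 1.26 Å, is shorter than H8-C5, 1.39 Å, and the transition state of the 3-chlorophenyl member is early. In the other reaction, H8-C5 at the transition state of the dimethoxymethyl member, 1.33 Å, and H8-C8, 1.30 Å, are about the same, and the transition state of the dimethoxymethyl member is central.

What about the charges on the three atoms involved in the shift? The two members are about the same in the charge on H8, the charge on C8 and the charge on C5, all at the transition state.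

Where does each step end? Both products carry the chlorine and the former H8 on C5, and the group on C8. The reaction energy in electronic energy between the reactant and the product, each at its lowest located minimum at ωB97M-V/def2-TZVP//B3LYP-D3(BJ)/def2-SVP in the gas phase for the 3-chlorophenyl member, -59.0 kcal/mol, is lower than that for the dimethoxymethyl member, -57.4 kcal/mol.

One more look at the barriers, this time at the level of the geometries. The barrier in electronic energy above the reactant at its lowest located minimum at B3LYP-D3(BJ)/def2-SVP in the gas phase for the 3-chlorophenyl member, 9.9 kcal/mol, is lower than that for the dimethoxymethyl member, 11.8 kcal/mol.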